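As drawn, the diene `[CH2:4]=[C:3](C)/[CH:9]=[CH:8]/Cl` bears a methyl group on C3 and a chlorine atom on its terminal carbon C8, while its other terminus, C4, is an unsubstituted methylene end. In the dienophile `[CH2:7]=[CH:1]C(N)=O` the amide group sits on C1, and C7 is a plain methylene carbon. Two bonds form, C4-C1 and C8-C7, and a cyclohexene results in which C8 keeps the chlorine and C1 keeps the amide group. The reacting atoms make up a ring of six at the transition state, which is endo with the diene s-cis.

The forecaster reasoned that the amide carbonyl activates the alkene, though it thought an amide a weaker activator than an ester or an aldehyde. The methyl group was expected to make the diene moderately nucleophilic, while the chlorine on C8 should slow the addition somewhat. From this pairing the forecaster expected a moderate climb. For the reaction energy the forecaster argued that two pi bonds are traded for two sigma bonds, and it reasoned that the substituents would temper the release only slightly.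

A convention is needed before any value is quoted: unless something else is named, an energy here is an electronic energy at ωB97M-V/def2-TZVP on geometries from B3LYP-D3(BJ)/def2-SVP in the gas phase, and a barrier is counted from the separated molecules. For this saddle point the calculation finds a barrier of 17.8 kcal/mol in electronic energy above the separated molecules at ωB97M-V/def2-TZVP//B3LYP-D3(BJ)/def2-SVP in the gas phase. The blind forecast of 18.0 kcal/mol for the barrier in electronic energy above the separated molecules at ωB97M-V/def2-TZVP//B3LYP-D3(BJ)/def2-SVP in the gas phase came out 0.2 kcal/mol too high, which counts as a hit. On the energy of the overall change, the blind forecast of -40.0 kcal/mol for the reaction energy in electronic energy between the separate, relaxed molecules of the two sides at ωB97M-V/def2-TZVP//B3LYP-D3(BJ)/def2-SVP in the gas phase came out 7.6 kcal/mol too high.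

The same saddle point can also be counted from another starting point. Taken from the encounter of diene and dienophile, the computed value is a barrier of 21.4 kcal/mol in electronic energy above the complex of the two partners at ωB97M-V/def2-TZVP//B3LYP-D3(BJ)/def2-SVP in the gas phase. At the level of the geometries themselves, counted from the complex of the two partners the barrier in electronic energy at B3LYP-D3(BJ)/def2-SVP in the gas phase is 5.2 kcal/mol higher than counted from the separated molecules. The depth of the complex is no sharp number here: in a double-zeta basis close partners borrow each other's basis functions, and that lowers both the complex and the transition state by a few kcal/mol against the separated molecules.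

The remaining variable is the level of theory applied to fixed geometries: with the saddle point and the minima on both sides kept as optimised at B3LYP-D3(BJ)/def2-SVP, the barrier in electronic energy above the separated molecules in the gas phase comes to 10.5 kcal/mol at B3LYP-D3(BJ)/def2-SVP, 17.6 kcal/mol at ωB97X-D/6-311+G(d,p), 19.5 kcal/mol at ωB97X-D/def2-TZVP and 17.8 kcal/mol at ωB97M-V/def2-TZVP. Expressed as shifts, set against B3LYP-D3(BJ)/def2-SVP, ωB97X-D/6-311+G(d,p)//B3LYP-D3(BJ)/def2-SVP raises the barrier, counted from the separated molecules, by 7.1 kcal/mol, both in electronic energy in the gas phase. With the other basis, set against B3LYP-D3(BJ)/def2-SVP, ωB97X-D/def2-TZVP//B3LYP-D3(BJ)/def2-SVP raises the barrier, counted from the separated molecules, by 9.0 kcal/mol, both in electronic energy in the gas phase.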